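Three bonds to track in `CC[S@@:6]([CH2:4][CH3:1])=[N:3]C(=O)C(F)F>>[CH2:1]=[CH2:4].CC[S:6][NH:3]C(=O)C(F)F`: H1-N3 has to form, H1-C1 has to break and C4-S6 has to break. As drawn, from left to right, this step is a syn elimination of a sulfilimine over five centres, the nitrogen taking the beta hydrogen, giving an alkene and a sulfenamide.

Reading the reactant, `CC[S@@:6]([CH2:4][CH3:1])=[N:3]C(=O)C(F)F`: S6 carries two ethyl groups and is double-bonded to N3, and N3 bears the difluoroacetyl group. One ethyl group is the reacting one. C4 is its methylene carbon, bonded to S6, and C1 is its methyl carbon, which holds H1. The other ethyl group carries no labels and stays on S6 in `CC[S:6][NH:3]C(=O)C(F)F`. In that structure N3 holds the former H1 as well as the difluoroacetyl group, and a single bond joins S6 and N3. C1 and C4 leave as `[CH2:1]=[CH2:4]`, and C1-C4 rises to a double bond. The five centres of the name are H1, C1, C4, S6 and N3. So H1 moves from C1 to N3. Separately, S6 loses C4: it has three neighbours in the reactant, two ethyl carbons and N3, and two in the sulfenamide.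

Time to follow the path from the reactant end. The setting, unless another is named: electronic energy, B3LYP-D3(BJ)/def2-SVP, the gas phase, with a barrier measured from the minimum at the reactant end of the path. The charges are IAO charges and the bond orders are of Wiberg's kind, in the IAO basis.

Watch H1, with C1 on one side and N3 on the other, and watch C4 against S6. 50% into the stretch of the path in which the bonds change, the electronic energy at B3LYP-D3(BJ)/def2-SVP in the gas phase stands at 21.4 kcal/mol above the minimum at the reactant end of the path; H1-N3 is 1.59 Å long (bond order 0.21), H1-C1 is 1.17 Å long (0.70), C4-S6 is 2.33 Å long (0.60).

Where does the transition state lie? The transition state is reached at 57% of the stretch of the path in which the bonds change. How far have the bond changes come there? Judged by how far the bond changes have come at the transition state, 45% on average (under 40% early, over 60% late), the transition state is central; the per cent of the stretch says where it lies on the way, which is another measure. And how high is that saddle point? The climb to it comes out as a 22.6 kcal/mol barrier above the minimum at the reactant end of the path, in electronic energy at B3LYP-D3(BJ)/def2-SVP in the gas phase. Beside that stands a 34.1 kcal/mol barrier above the minimum at the reactant end of the path, in electronic energy at ωB97M-V/def2-TZVP//B3LYP-D3(BJ)/def2-SVP in the gas phase.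

Now the transfer of H1. Do H1-C1 and H1-N3 change together or one after the other? Along the path H1-C1 and H1-N3 change together. How do these two stand at the transition state? At the transition state, H1-C1 and H1-N3 are about equally far along. And where along the stretch does each of the three drawn bonds reach its halfway mark? H1-N3 is half changed at 59% of the stretch of the path in which the bonds change; H1-C1 is half changed at 58% of that stretch; C4-S6 is half changed at 57% of that stretch. Along the path the bonds change in one stage.

Same three bonds again, H1-N3, H1-C1 and C4-S6, at the next point. 75% into the stretch of the path in which the bonds change, the electronic energy at B3LYP-D3(BJ)/def2-SVP in the gas phase stands at 9.0 kcal/mol above the minimum at the reactant end of the path; H1-N3 is 1.04 Å long (bond order 0.78), H1-C1 is 1.79 Å long (0.10), C4-S6 is 2.50 Å long (0.17). From the point at 75% of that stretch the energy has 16.4 kcal/mol yet to fall to the minimum at the product end of the path. The calculation gives a reaction energy that comes to -7.4 kcal/mol between the minima at the two ends of the path, in electronic energy at B3LYP-D3(BJ)/def2-SVP in the gas phase.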